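`Br[C:3]([CH:1]=[CH2:2])=[CH2:9].O=C1C=CC(=O)[CH:8]=[C:4]1Cl`

The question is how high the barrier of this ring-forming reaction stands for each member, and which other quantity changes from member to member along with it. The position that varies is C3 of the diene, and five groups are tried there: bromo, fluoro, chloro, trifluoromethyl and methyl. The dienes are `C=CC(=C)Br`, `C=CC(=C)F`, `C=CC(=C)Cl`, `C=CC(=C)C(F)(F)F` and `C=CC(=C)C`, and each meets the same chlorinated ring, `O=C1C=CC(=O)C(Cl)=C1`. The labelled reaction of the bromo member is `Br[C:3]([CH:1]=[CH2:2])=[CH2:9].O=C1C=CC(=O)[CH:8]=[C:4]1Cl>>O=C1C=CC(=O)[C@@H:8]2[CH2:2][CH:1]=[C:3](Br)[CH2:9][C@:4]12Cl`, and the atom numbers carry over to all five.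

All five share their bond changes. Two new bonds form, C2-C8 and C9-C4, and the reacting atoms make up a ring of six atoms at the transition state. C1-C3 rises to a double bond. C2-C1 drops to a single bond, C3-C9 drops to a single bond, and C8-C4 drops to a single bond. The product has two rings of six atoms that share C4 and C8.

What differs is the group on C3 alone. C3 takes part in neither new bond. It stands directly beside C9, one end of the new bond C9-C4, and two bonds away from C2. In the product the group stays on C3, an atom of the new ring. At the other end of the diene's reach, C4 carries the chlorine atom and C8 carries a hydrogen atom, in every member. As drawn, the members fall into two groups. In the bromo, fluoro and chloro members a halogen atom is bound directly to C3. In the trifluoromethyl and methyl members a carbon atom is bound to C3, and that carbon bears three fluorine atoms in the one and three hydrogen atoms in the other. The ring size at the transition state, the atoms that take up the new bonds and the place of the group are the same throughout.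

How high is each barrier? For what comes next, energies are given in electronic energy at ωB97M-V/def2-TZVP//B3LYP-D3(BJ)/def2-SVP in the gas phase, unless something else is named, and a barrier is counted from the separated molecules. Start with two of the halogens: the barrier in electronic energy above the separated molecules at ωB97M-V/def2-TZVP//B3LYP-D3(BJ)/def2-SVP in the gas phase for the bromo member, 14.6 kcal/mol, is lower than that for the fluoro member, 15.9 kcal/mol. Next comes a 14.8 kcal/mol barrier in electronic energy above the separated molecules at ωB97M-V/def2-TZVP//B3LYP-D3(BJ)/def2-SVP in the gas phase for the chloro member. For the two groups joined through carbon, the barrier in electronic energy above the separated molecules at ωB97M-V/def2-TZVP//B3LYP-D3(BJ)/def2-SVP in the gas phase for the trifluoromethyl member, 13.3 kcal/mol, and that for the methyl member, 14.0 kcal/mol, are about the same. Across the five, the calculation arrives at a range of 2.6 kcal/mol between the lowest and the highest value of the barrier in electronic energy above the separated molecules at ωB97M-V/def2-TZVP//B3LYP-D3(BJ)/def2-SVP in the gas phase in the series.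

Two descriptions of the saddle point come next, and they need a convention: charges are IAO charges and bond orders are Wiberg bond orders in the IAO basis, at B3LYP-D3(BJ)/def2-SVP. Where on the path does the saddle point stand? In the calculation, the transition state is early in all five members. How far have the two new bonds come in the fluoro member? There, C2-C8 stands at 43% of its change in bond order at the transition state of the fluoro member, and C9-C4 stands at 30% of its change in bond order. The trifluoromethyl member gives a second case: C2-C8 stands at 42% of its change in bond order at the transition state of the trifluoromethyl member, and C9-C4 stands at 29% of its change in bond order.

C9 stands directly beside the group on C3. What charge does it carry in each member? In the optimised structures, in rising order of the charge on C9 at the transition state: the fluoro member, -0.29 e; the chloro member, -0.26 e, and the bromo member, -0.25 e, and the methyl member, -0.24 e, and the trifluoromethyl member, -0.24 e, about the same. C4 stands at the other end of the bond from C9, with -0.05 e on C4 at the transition state of the fluoro member and -0.06 e on C4 at the transition state of the trifluoromethyl member.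

The whole reaction comes next, from both molecules to the product. The calculation arrives at a reaction energy for the bromo member of -46.3 kcal/mol in electronic energy between the separate, relaxed molecules of the two sides at ωB97M-V/def2-TZVP//B3LYP-D3(BJ)/def2-SVP in the gas phase. Beside it stands a reaction energy for the fluoro member of -45.1 kcal/mol in electronic energy between the separate, relaxed molecules of the two sides at ωB97M-V/def2-TZVP//B3LYP-D3(BJ)/def2-SVP in the gas phase. Then comes a reaction energy for the chloro member of -46.1 kcal/mol in electronic energy between the separate, relaxed molecules of the two sides at ωB97M-V/def2-TZVP//B3LYP-D3(BJ)/def2-SVP in the gas phase. The groups joined through carbon bring a reaction energy for the trifluoromethyl member of -48.0 kcal/mol in electronic energy between the separate, relaxed molecules of the two sides at ωB97M-V/def2-TZVP//B3LYP-D3(BJ)/def2-SVP in the gas phase. The remaining group has a reaction energy for the methyl member of -47.0 kcal/mol in electronic energy between the separate, relaxed molecules of the two sides at ωB97M-V/def2-TZVP//B3LYP-D3(BJ)/def2-SVP in the gas phase. Does the reaction energy go along with the barrier here? Among the five members, in every pair that differs in both, the lower barrier in electronic energy above the separated molecules at ωB97M-V/def2-TZVP//B3LYP-D3(BJ)/def2-SVP in the gas phase goes with the lower reaction energy between the separate, relaxed molecules of the two sides; in one further pair the barrier differs though the reaction energy does not.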